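In `N[CH:1]1CC1C=O.O=[C:3]=[NH:5]>>N[C:1]1([C:3](=O)[NH2:5])CC1C=O` the bonds to be made are C1-C3 and N5-H1, and the bond to be broken is C1-H1. The bonds that change in this step: a carbon-carbon bond forms, a hydrogen-nitrogen bond forms, a carbon-hydrogen bond breaks and a carbon-nitrogen double bond becomes a single bond; the members of its class, steps that start from two molecules, drawn from a public data set and recomputed here, share this pattern. Membership goes by the changing bonds and by which of them share an atom, not by what else the molecules bear; the largest member has 10 non-hydrogen atoms. One molecule, `N[CH:1]1CC1C=O`, is a cyclopropane, a ring of three carbons. C1 is one of those carbons, and it carries an amino group and the hydrogen H1. Of its two ring neighbours, one is a methylene and the other carries a formyl group. The other molecule, `[NH:5]=[C:3]=O`, is isocyanic acid, a chain of three heavy atoms with C3 in the middle. C3 has a double bond to oxygen and a double bond to N5, and N5 carries one hydrogen of its own. H1 passes from C1 to N5 in the same step that C3 attaches to C1. At the saddle point C1, C3, N5 and H1 make up a ring of four atoms. What is new in the product is a primary amide on C1, with C3 as its carbonyl carbon. N5 now bears two hydrogens, the former H1 among them, and C1 bears the amino group and C3 in place of a hydrogen. Barriers from the separated molecules, in electronic energy, in the gas phase, on geometries optimised at B3LYP-D3(BJ)/def2-SVP. Between B3LYP/def2-SVP and B3LYP-D3(BJ)/def2-SVP this step's barrier moves by -5.3 kcal/mol: from 63.9 kcal/mol to 58.6 kcal/mol. The class's own record, 76 steps computed alike: a median move of -4.4 kcal/mol, eight of ten from -6.0 kcal/mol to -3.3 kcal/mol: this step lies inside that span. With the median of the class added, the barrier at B3LYP/def2-SVP met the one at B3LYP-D3(BJ)/def2-SVP within 1.6 kcal/mol in eight of ten or more of the counted steps; the same sum and allowance serve for a next step computed alike. On this step itself the barrier at B3LYP/def2-SVP lies 5.3 kcal/mol from the one at B3LYP-D3(BJ)/def2-SVP; the median added brings it to 59.5 kcal/mol, 0.9 kcal/mol away: within the allowance. This step is itself among the 76 steps counted.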